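When someone quotes "the barrier" for this step, which number do they mean?

Let us begin with the drawing: `C[C:7](=[O:5])/[CH:6]=[CH:2]\[O:8][SiH2:9]c1ccco1>>C/[C:7]([O:5][SiH2:9]c1ccco1)=[CH:6]/[CH:2]=[O:8]`. On the left, Si9 carries two hydrogens and a furan ring and is bound to O8. O8 sits on C2, C2 is double-bonded to C6, and C6 is joined to C7, which bears a methyl group and the carbonyl oxygen O5. Going across the arrow, the O5-Si9 bond forms and the O8-Si9 bond breaks. C7-C6 and C2-O8 rise to double bonds, and O5-C7 and C2-C6 drop to single bonds.

The step drawn here, read from left to right, is a 1,5-shift of a silyl group between the two oxygens of a silyl enol ether of a 1,3-dicarbonyl compound.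

Now look at it as a forecaster did, with structures alone. The forecaster reasoned that O5 and O8 would already stand on the same side of the chain, so silicon could bridge them without large distortion. The forecaster pictured a silicon with five neighbours at the saddle point. It reasoned that silicon would tolerate this well. The forecaster thought the two hydrogens would leave silicon open, and it thought the furan ring would make silicon accepting of the incoming oxygen. One would expect a barrier under the cost of a bond-breaking step at carbon.

The forecaster reasoned that the two sides would be nearly balanced. It thought the ketone carbonyl would be the stronger one. The forecaster judged that losing it for an aldehyde carbonyl should slightly outweigh the gain of a more substituted double bond. It expected the product to lie a little above the reactant.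

Now for the numbers, with one convention agreed on: barriers are counted from the reactant at its lowest located minimum; unless something else is named they are given in electronic energy, in the gas phase, at ωB97M-V/def2-TZVP//B3LYP-D3(BJ)/def2-SVP. The calculation arrives at a barrier in electronic energy above the reactant at its lowest located minimum at ωB97M-V/def2-TZVP//B3LYP-D3(BJ)/def2-SVP in the gas phase that comes to 4.1 kcal/mol. The blind forecast of 18.0 kcal/mol for the barrier in electronic energy above the reactant at its lowest located minimum at ωB97M-V/def2-TZVP//B3LYP-D3(BJ)/def2-SVP in the gas phase lies 13.9 kcal/mol over the calculated value.

The minimum at the reactant end of the path is a starting point of its own, and from there the step has a barrier in electronic energy above the minimum at the reactant end of the path at ωB97M-V/def2-TZVP//B3LYP-D3(BJ)/def2-SVP in the gas phase that comes to 4.1 kcal/mol.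

Next, keep the geometries and vary the method: the barrier in electronic energy above the reactant at its lowest located minimum in the gas phase, always with the saddle point and the minima on both sides as optimised at B3LYP-D3(BJ)/def2-SVP, comes to 5.6 kcal/mol at B3LYP-D3(BJ)/def2-SVP, 4.8 kcal/mol at B3LYP-D3(BJ)/6-31G(d), 5.2 kcal/mol at M06-2X/def2-TZVP, 3.8 kcal/mol at PBE0-D3(BJ)/def2-TZVP and 4.1 kcal/mol at ωB97M-V/def2-TZVP. Three of these can be held against the method that made the geometries. Set against B3LYP-D3(BJ)/def2-SVP, B3LYP-D3(BJ)/6-31G(d)//B3LYP-D3(BJ)/def2-SVP moves the barrier, counted from the reactant at its lowest located minimum, by 0.9 kcal/mol, which counts as about the same, both in electronic energy in the gas phase. Likewise, set against B3LYP-D3(BJ)/def2-SVP, M06-2X/def2-TZVP//B3LYP-D3(BJ)/def2-SVP moves the barrier, counted from the reactant at its lowest located minimum, by 0.4 kcal/mol, which counts as about the same, both in electronic energy in the gas phase. In the third comparison, set against B3LYP-D3(BJ)/def2-SVP, PBE0-D3(BJ)/def2-TZVP//B3LYP-D3(BJ)/def2-SVP lowers the barrier, counted from the reactant at its lowest located minimum, by 1.9 kcal/mol, both in electronic energy in the gas phase.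

The last thing varied here is the surroundings, with two solvents and two models of each. Going from the gas phase to a conductor-like polarizable continuum model of acetonitrile at B3LYP-D3(BJ)/def2-SVP, in electronic energy, lowers the barrier, counted from the reactant at its lowest located minimum, by 1.7 kcal/mol. With the second model, going from the gas phase to the SMD (solvation model based on density) continuum model of acetonitrile at B3LYP-D3(BJ)/def2-SVP, in electronic energy, lowers the barrier, counted from the reactant at its lowest located minimum, by 2.2 kcal/mol. For the other solvent, going from the gas phase to a conductor-like polarizable continuum model of toluene at B3LYP-D3(BJ)/def2-SVP, in electronic energy, moves the barrier, counted from the reactant at its lowest located minimum, by 0.9 kcal/mol, which counts as about the same. Its second model completes the set: going from the gas phase to the SMD (solvation model based on density) continuum model of toluene at B3LYP-D3(BJ)/def2-SVP, in electronic energy, lowers the barrier, counted from the reactant at its lowest located minimum, by 1.1 kcal/mol.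

So where does the step lead? It ends on a reaction energy in electronic energy between the minima at the two ends of the path at ωB97M-V/def2-TZVP//B3LYP-D3(BJ)/def2-SVP in the gas phase that comes to 0.2 kcal/mol. It also carries a reaction energy in electronic energy between the minima at the two ends of the path at B3LYP-D3(BJ)/def2-SVP in the gas phase that comes to 1.0 kcal/mol. A third count yields a reaction energy in electronic energy between the separate, relaxed molecules of the two sides at ωB97M-V/def2-TZVP//B3LYP-D3(BJ)/def2-SVP in the gas phase that comes to 0.2 kcal/mol. The blind forecast of 2.0 kcal/mol for the reaction energy in electronic energy between the separate, relaxed molecules of the two sides at ωB97M-V/def2-TZVP//B3LYP-D3(BJ)/def2-SVP in the gas phase lies 1.8 kcal/mol over the calculated value and counts as a hit.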